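`FC(F)(F)[C:3]([CH:9]=[C:4]=[O:6])=[O:8].C[C:7]#[CH:2]>>C[c:7]1[c:4](=[O:6])[cH:9][c:3](C(F)(F)F)[o:8][cH:2]1`

`c1cc([C:3]([CH:9]=[C:4]=[O:6])=[O:8])ccn1.C[C:7]#[CH:2]>>C[c:7]1[c:4](=[O:6])[cH:9][c:3](-c2ccncc2)[o:8][cH:2]1`

The two reactions drawn here belong to one class: read from left to right, each is a [4+2] cycloaddition of an alpha-oxoketene with an alkyne to a 4H-pyran-4-one.

The single change between the two structures is the group on C3: a trifluoromethyl group in the trifluoromethyl member, a 4-pyridyl ring in the 4-pyridyl member. In each member, one partner is an alpha-oxoketene, in which C3 carries the ketone oxygen O8 and is joined through C9, bearing one hydrogen, to the ketene carbon C4 with its oxygen O6. The other partner is propyne, with the methyl group on C7 and a hydrogen on C2. Two bonds form, O8-C2 and C4-C7, and no bond breaks as drawn. C3-C9 rises to a double bond. O8-C3 drops to a single bond, and C9-C4 drops to a single bond. C2-C7 is a triple bond in propyne and a double bond in the product. C3 is an end of neither new bond; the changed group sits on the atom next to O8, which is one end of O8-C2. Each product is a six-membered ring of O8, C2, C7, C4, C9 and C3, with O6 as the carbonyl oxygen on C4, the methyl group on C7 and the changed group on C3.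

No structure is optimised anew in the solvent model: the geometries are the gas-phase ones; all barriers here are electronic energies from one level, B3LYP-D3(BJ)/def2-SVP; gaps of 1.0 kcal/mol or less are left uncalled; the two barriers have one kind of zero: the separated molecules.

In the gas phase the calculation gives 14.6 kcal/mol for the trifluoromethyl member and 16.0 kcal/mol for the 4-pyridyl member; the trifluoromethyl member's is the lower by 1.4 kcal/mol.

The barriers in a conductor-like polarizable continuum model of acetonitrile are 17.6 kcal/mol for the trifluoromethyl member and 19.3 kcal/mol for the 4-pyridyl member, a gap of 1.7 kcal/mol with the trifluoromethyl member as the lower.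

Going from the gas phase to the conductor-like model of acetonitrile, the barrier of the trifluoromethyl member moves by +3.0 kcal/mol, that of the 4-pyridyl member by +3.3 kcal/mol; the 4-pyridyl member's barrier less the trifluoromethyl member's makes a gap of +1.4 kcal/mol before the change and of +1.7 kcal/mol after, a move of 0.3 kcal/mol.

Among 299 counted pairs that 216 reactions of the class form, a barrier's move has a median size of 2.6 kcal/mol, a gap's move one of 0.4 kcal/mol, and eight of ten gaps move by no more than 0.7 kcal/mol; of the 196 pairs whose gap is called in the gas phase, the order is kept in the conductor-like model of acetonitrile by 170, turned round by 2 and too close to call for 24; this pair is among those counted.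

With a further pair of the class in view, the gap in the gas phase carries over to the conductor-like model of acetonitrile as it is, within 0.7 kcal/mol in eight cases of ten; against a gap's 0.4 kcal/mol, a barrier's own median move is 2.6 kcal/mol: twice as much or more; how true the continuum model is lies outside these numbers.

With 0.3 kcal/mol, the move of this pair's gap lies within the 0.7 kcal/mol that eight of ten keep; the pair's order holds: the trifluoromethyl member has the lower barrier in the gas phase and in the conductor-like model of acetonitrile.

How often such an estimate holds was counted on some computed cases of the class; for further cases it may hold less often.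

B3LYP-D3(BJ)/def2-SVP puts the gas-phase barriers too low: on the same geometries ωB97M-V/def2-TZVP gives 22.8 kcal/mol for the trifluoromethyl member and 24.2 kcal/mol for the 4-pyridyl member.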